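What sits at the reacting atoms of `C[Si](C)(C)[N:2]=[N+:5]=[N-:1].[CH:7]#[CH:9]>>C[Si](C)(C)[n:2]1[n:5][n:1][cH:9][cH:7]1`? A trimethylsilyl group stands on N2, one end of the azide chain, and N1, the other end, carries no group. C7 and C9 each bear one hydrogen.

The step drawn here, read from left to right, is a 1,3-dipolar cycloaddition of an azide to an alkyne.

Which molecules meet? `C[Si](C)(C)[N:2]=[N+:5]=[N-:1]` is trimethylsilyl azide, its three nitrogens in the row N2, N5, N1, with a formal positive charge on N5 and a formal negative charge on N1. `C#C` is acetylene, whose two carbons share a triple bond.

Which bonds change? N2-C7 forms and N1-C9 forms. N2-N5 drops to a single bond, and C7-C9 drops to a double bond.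

What comes out? `C[Si](C)(C)n1ccnn1` is a triazole, a five-membered ring of three nitrogens and two carbons, and it carries no formal charges.

Each barrier stands above the separated molecules; the barriers told here are electronic energies, all at B3LYP-D3(BJ)/def2-SVP; the structures are the gas-phase ones throughout, and a solvent model is laid on them in single-point calculations.

This step's barrier stands at 16.0 kcal/mol in the gas phase and at 17.0 kcal/mol in a conductor-like polarizable continuum model of toluene, and the shift is +1.0 kcal/mol.

With 486 steps of this class counted, the shifts centre on a median of +1.1 kcal/mol, with eight of ten inside +0.6 kcal/mol to +1.7 kcal/mol; this step belongs to those counted and lies within that span.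

As for a further step of this class, the barrier in the conductor-like model of toluene is estimated as the one in the gas phase plus 1.1 kcal/mol; that estimate has a margin of 0.6 kcal/mol, the span's greatest distance from the median; what the margin covers is the shift's spread among the counted steps, not a model's error; more than half of the median shift is margin here (0.6 kcal/mol of 1.1 kcal/mol): the direction carries to a further step, the size much less so.

Carried out on this step, the rule gives 16.0 kcal/mol plus 1.1 kcal/mol, that is 17.1 kcal/mol, and the calculation in the conductor-like model of toluene has 17.0 kcal/mol, a distance of 0.1 kcal/mol, inside the margin; with nothing added the gap would be 1.0 kcal/mol.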